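`CC(=O)O[C:3]1=[C:9](C)[CH2:8][O:5][C:7](=O)[CH2:4]1>>CC(=O)O[C:3]([C:9](C)=[CH2:8])=[CH2:4].O=[C:7]=[O:5]`

`C[C:9]1=[C:3](c2ccco2)[CH2:4][C:7](=O)[O:5][CH2:8]1>>C[C:9]([C:3](c1ccco1)=[CH2:4])=[CH2:8].O=[C:7]=[O:5]`

Read from left to right, both reactions drawn here are of one class: each is a retro-hetero-Diels-Alder loss of carbon dioxide from a 3,6-dihydro-2-pyranone to a diene.

Both reactions start from the same six-membered ring, and the same ring atoms take part in each. Going round the ring, C3 is double-bonded to C9, C9 carries a methyl group and joins the methylene carbon C8, C8 joins the ring oxygen O5, O5 joins the carbonyl carbon C7, C7 joins the methylene carbon C4, and C4 closes the ring at C3. In the acetoxy member and the 2-furyl member alike, two bonds break: C4-C7 and C8-O5. No new bond forms between atoms that were apart. C3-C9 drops to a single bond. C4-C3 rises to a double bond, C9-C8 rises to a double bond, and O5-C7 rises to a double bond. The one group changed is the group on C3: the acetoxy member has an acetoxy group there, bound through its oxygen, and the 2-furyl member has a 2-furyl group, bound through a ring carbon. C3 stands next to C4, which loses its bond to C7. Each reaction gives two products: carbon dioxide, made up of C7, O5 and the carbonyl oxygen, and a diene with the chain C4, C3, C9, C8, carrying the methyl group on C9 and the changed group on C3.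

Gaps of 1.0 kcal/mol or less are left uncalled; for either member a barrier is the height above the reactant at its lowest located minimum; one set of geometries, from B3LYP-D3(BJ)/def2-SVP, serves both levels; the barriers are given in electronic energy, in the gas phase.

At B3LYP/def2-SVP one finds a barrier of 40.0 kcal/mol for the acetoxy member and of 39.1 kcal/mol for the 2-furyl member; the gap, 0.9 kcal/mol, is too close to call.

The acetoxy member comes to a barrier of 39.4 kcal/mol at B3LYP-D3(BJ)/def2-SVP, the 2-furyl member to one of 38.0 kcal/mol; between the two lies a gap of 1.4 kcal/mol, the 2-furyl member being the lower.

The change from B3LYP/def2-SVP to B3LYP-D3(BJ)/def2-SVP moves the acetoxy member's barrier by -0.6 kcal/mol and the 2-furyl member's by -1.1 kcal/mol; the 2-furyl member's barrier less the acetoxy member's makes a gap of -0.9 kcal/mol before the change and of -1.4 kcal/mol after, a move of 0.5 kcal/mol.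

Among 387 counted pairs that 306 reactions of the class form, the median size of a barrier's move is 0.9 kcal/mol, that of a gap's move 0.4 kcal/mol; 1.0 kcal/mol or less is the move of eight gaps in ten; among the 253 pairs with a called gap at B3LYP/def2-SVP the order is the same at B3LYP-D3(BJ)/def2-SVP for 236, the other way round for none and too close to call for 17; this pair is one of those counted.

Turning to a further pair of the class, the gap at B3LYP-D3(BJ)/def2-SVP is estimated as the gap at B3LYP/def2-SVP, plus or minus 1.0 kcal/mol in eight cases of ten; against a gap's 0.4 kcal/mol, a barrier's own median move is 0.9 kcal/mol: twice as much or more; what is counted is what the change of level does to a pair's gap, not the error of either level.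

This pair's gap moves by 0.5 kcal/mol, within the allowance of 1.0 kcal/mol; and an order that cannot be called at B3LYP/def2-SVP is called at B3LYP-D3(BJ)/def2-SVP: the lower barrier is the 2-furyl member's.

How often such an estimate holds was counted on some computed cases of the class; for further cases it may hold less often.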